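Exam question: trace the reaction `O=[N+]([O-])c1cccc([C:6]#[N+:3][O-:9])c1.C[C:8](F)=[CH2:7]>>C[C@:8]1(F)[C:6](c2cccc([N+](=O)[O-])c2)=[N:3][O:9][CH2:7]1` from its two partners to the new ring, and give the height of its barrier and the place of its transition state.

The bonds change in a ring of five atoms: C6, N3, O9, C7 and C8. In `O=[N+]([O-])c1cccc([C:6]#[N+:3][O-:9])c1`, C6 carries a benzene ring with a nitro group in the meta position and is joined by a triple bond to N3; N3 carries a positive formal charge and is bonded to O9, which carries a negative one. In `[CH2:7]=[C:8](C)F`, C8 carries a fluorine atom and a methyl group and is joined by a double bond to the methylene end, C7. The step drawn here, read from left to right, is a 1,3-dipolar cycloaddition of a nitrile oxide to an alkene. C6-C8 and O9-C7 are the new bonds. Each joins one partner to the other, and the ring closes through C6, C8, C7, O9 and N3. C8-C7 drops to a single bond. C6-N3, a triple bond as drawn on the left, is a double bond as drawn on the right. The ring of the product, `C[C@@:8]1(F)[CH2:7][O:9][N:3]=[C:6]1c1cccc([N+](=O)[O-])c1`, holds three carbon atoms, one nitrogen atom and one oxygen atom, and C8 there bears the fluorine atom, the methyl group, C6 and C7.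

Two conventions apply to all that comes now. Unless something else is named, an energy here is an electronic energy at B3LYP-D3(BJ)/def2-SVP in the gas phase, and a barrier is counted from the complex of the two partners. By bond order is meant the Wiberg bond order in the IAO basis, by charge the IAO charge.

How high is the barrier? In the calculation the climb comes out as a barrier of 21.1 kcal/mol in electronic energy above the complex of the two partners at B3LYP-D3(BJ)/def2-SVP in the gas phase. Beside it stands a barrier of 24.1 kcal/mol in electronic energy above the complex of the two partners at ωB97M-V/def2-TZVP//B3LYP-D3(BJ)/def2-SVP in the gas phase. Along the path the bonds change in one stage.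

Where does the transition state lie? The transition state comes at 34% of the stretch of the path in which the bonds change. How far have the bond changes come there? Judged by how far the bond changes have come at the transition state, 30% on average (under 40% early, over 60% late), the transition state is early; the per cent of the stretch says where it lies on the way, which is another measure.

How long are C6-C8 and O9-C7 at the transition state? 34% into the stretch of the path in which the bonds change, the electronic energy at B3LYP-D3(BJ)/def2-SVP in the gas phase stands at 21.1 kcal/mol above the complex of the two partners; C6-C8 is 2.20 Å long (bond order 0.31), O9-C7 is 2.25 Å long (0.26).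

How long are C6-C8 and O9-C7 on the far side of the transition state? 75% into the stretch of the path in which the bonds change, the electronic energy at B3LYP-D3(BJ)/def2-SVP in the gas phase stands at 1.0 kcal/mol below the complex of the two partners; C6-C8 is 1.76 Å long (bond order 0.81), O9-C7 is 1.89 Å long (0.70).

At 75% of that stretch the path is not yet at its end: the energy there lies 32.1 kcal/mol above the minimum at the product end of the path. The calculation gives a reaction energy in electronic energy between the minima at the two ends of the path at B3LYP-D3(BJ)/def2-SVP in the gas phase that comes to -33.1 kcal/mol. B3LYP-D3(BJ)/def2-SVP puts this step's reaction energy too high: on the same geometries ωB97M-V/def2-TZVP gives -41.9 kcal/mol.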